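What happens to the bonds in this step, and how far does its barrier depend on the way it is calculated?

Start with the groups on the reacting atoms in `C[C:1](=O)[C@@H:9](N)[C@H:5](C)[O:2]O>>C/[CH:5]=[CH:9]/N.C[C:1](=O)[O:2]O`: C1 is a ketone carbon bearing a methyl group, C9 next to it bears an amino group and a hydrogen, and C5 bears a methyl group, a hydrogen and the hydroperoxy oxygen O2. The steps classed with this one are steps that start from one molecule, taken from two public data sets and computed anew; they share one pattern of bonds with it: a carbon-oxygen bond forms, a carbon-carbon bond breaks, a carbon-oxygen bond breaks and a carbon-carbon single bond becomes a double bond. Membership goes by the changing bonds and by which of them share an atom, not by what else the molecule bears; the largest member has 10 non-hydrogen atoms.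

The reactant is an open chain in which C1 is joined to C9 and C9 to C5, and both C9 and C5 are stereocentres as drawn. C1-O2 forms, joining the ketone carbon to the hydroperoxy oxygen. C9-C1 breaks, which detaches the acetyl unit from the amino-bearing carbon. C5-O2 breaks, which takes the oxygen off C5. C5-C9 rises to a double bond. At the saddle point the reacting atoms C1, C9, C5 and O2 form a ring of four atoms. Two molecules leave the step. One is a peroxy acid, in which C1 bears its methyl group, its carbonyl oxygen and O2, and O2 bears its hydroxyl group. The other is an enamine, drawn trans, in which C5 bears a methyl group and C9 the amino group.

Gas phase, electronic energies, barriers from the minimum at the reactant end of the path; the geometries come from B3LYP-D3(BJ)/def2-SVP. This step's barrier is 58.3 kcal/mol at M06-2X/def2-TZVP and 56.2 kcal/mol at ωB97M-V/def2-TZVP: it moves by -2.1 kcal/mol. The 343 steps of its class computed alike show -2.2 kcal/mol in the median for that change, eight of ten between -3.1 kcal/mol and -0.5 kcal/mol: this step lies inside that span. For a next step of this class computed alike, add the class's median to its barrier at M06-2X/def2-TZVP and allow 1.7 kcal/mol either way for the barrier at ωB97M-V/def2-TZVP: it held in eight of ten or more of these steps. This step itself: 58.3 kcal/mol at M06-2X/def2-TZVP against 56.2 kcal/mol at ωB97M-V/def2-TZVP, 2.1 kcal/mol apart; with the median added 56.1 kcal/mol, 0.1 kcal/mol apart: within the allowance. This step is itself among the 343 steps counted.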